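What does it cost an aryl radical to bond to the alkene carbon of its own allyl group? We write the step on the board: `c1c(Br)cc(c(c1)O)S(=O)(Nc1cc(c[c:8]c1OC[CH:9]=[CH2:4])C1CC1)=O>>[c:8]12cc(C3CC3)cc(c2OC[C@@H:9]1[CH2:4])NS(c1c(ccc(Br)c1)O)(=O)=O`. Read left to right, the step is a five-membered ring closure by an aryl radical onto an allyl group.

Let us read the left side slowly. C8 is the ring carbon with the unpaired electron. One neighbour of C8 carries the ether oxygen, and the other neighbour is a ring carbon with a hydrogen. The oxygen holds a methylene group, the methylene group is joined to C9, and C9 is double-bonded to the terminal carbon C4. A cyclopropyl group stands on the ring two bonds from C8, and the sulfonamide nitrogen sits on the ring carbon next to the one with the oxygen.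

On the right side, one bond forms, C9-C8. C4-C9 becomes a single bond, and C4 is a methylene end that carries the radical. The product has a new five-membered ring that holds the ether oxygen.

So we have two questions on geometry. How close do C8 and C9 stand at the transition state? And how much has C4-C9 stretched there?

Let us begin with the alkene, where we find C4-C9 of length 1.32 Å at the start of the path. The forming bond comes out as C9-C8 at 2.29 Å in the transition structure, and next to it we read C4-C9 at 1.34 Å at the transition state. On the right side of the board we have a C9-C8 distance of 1.52 Å at the end of the path and C4-C9 at 1.48 Å at the path's end.

Now for the energies, and first our convention: the zero is the path's first minimum, with gas-phase electronic energy. The origin of both geometries and energies is OrbMol v2 (a neural network potential).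

How high is the climb, then? The calculation finds a barrier of 3.7 kcal/mol. And where does the step finish? For the whole step we have a reaction energy of -32.4 kcal/mol, between the minima at either end. A single starting conformer lies behind the barrier. The potential was trained to match ωB97M-V with def2-TZVPD.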